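I start from the drawing: `CO/[C:4](=[N:5]\C)[N-:7][N+:6]#[C:8]c1ccccc1>>CO[c:4]1[n:5](C)[c:8](-c2ccccc2)[n:6][n:7]1`. One bond has to be made, C8-N5. N5 carries the methyl group and C8 carries the phenyl group. I trace the chain between them: N5, C4, N7, N6, C8. Its two ends join, and that closes the ring. The other bonds have to shift as well. C4-N5 is drawn double on the left and is a ring bond on the right. N7-C4 gains double-bond character. C8-N6 is drawn triple on the left and is a ring bond on the right. The methoxy group stays on C4 throughout. On the left, N7 bears the minus charge and N6 the plus charge. On the right, both charges are gone. The product holds a five-membered ring.

The step drawn here, read from left to right, is a ring closure of an N-imidoyl nitrile imine to a 4H-1,2,4-triazole.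

Two questions are open now. How high is the saddle point on this path? And how many different numbers can be called its barrier? I fix the convention: here the level is ωB97M-V/def2-TZVP//B3LYP-D3(BJ)/def2-SVP in the gas phase, energies are told in electronic energy and a barrier is measured from the reactant at its lowest located minimum, save where something else is named.

I begin with the bare electronic energy, and the calculation finds a barrier that comes to 4.8 kcal/mol above the reactant at its lowest located minimum, in electronic energy at ωB97M-V/def2-TZVP//B3LYP-D3(BJ)/def2-SVP in the gas phase. That is my reference number.

Now I go through the kinds of energy one at a time. Zero-point energy comes next, and with it I have a barrier that comes to 4.5 kcal/mol above the reactant at its lowest located minimum, in electronic energy with zero-point energy at ωB97M-V/def2-TZVP//B3LYP-D3(BJ)/def2-SVP in the gas phase. I turn to enthalpy and note a barrier that comes to 3.9 kcal/mol above the reactant at its lowest located minimum, in enthalpy at ωB97M-V/def2-TZVP//B3LYP-D3(BJ)/def2-SVP in the gas phase. Free energy is the next kind, and I write down a barrier that comes to 5.5 kcal/mol above the reactant at its lowest located minimum, in free energy (harmonic, 1 atm) at ωB97M-V/def2-TZVP//B3LYP-D3(BJ)/def2-SVP in the gas phase.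

That free energy treats every vibration as harmonic, so I now change the treatment of the soft ones. In the treatment after Grimme, each vibration's entropy lies between that of a harmonic oscillator and that of a free rotor, the softer the vibration the closer to the rotor, while zero-point energy and enthalpy stay harmonic. Applying it, I arrive at a barrier that comes to 5.2 kcal/mol above the reactant at its lowest located minimum, in free energy (low modes after Grimme, 1 atm) at ωB97M-V/def2-TZVP//B3LYP-D3(BJ)/def2-SVP in the gas phase.

One choice remains, the standard state. I switch it for the harmonic free energy and get a barrier that comes to 5.5 kcal/mol above the reactant at its lowest located minimum, in free energy (harmonic, 1 M) at ωB97M-V/def2-TZVP//B3LYP-D3(BJ)/def2-SVP in the gas phase. I switch it for the Grimme treatment as well and get a barrier that comes to 5.2 kcal/mol above the reactant at its lowest located minimum, in free energy (low modes after Grimme, 1 M) at ωB97M-V/def2-TZVP//B3LYP-D3(BJ)/def2-SVP in the gas phase.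

Now I look at where the step leads. The path has a reaction energy of -50.5 kcal/mol between the minima at the two ends of the path, in electronic energy at B3LYP-D3(BJ)/def2-SVP in the gas phase. It also has a reaction energy of -58.1 kcal/mol between the minima at the two ends of the path, in electronic energy at ωB97M-V/def2-TZVP//B3LYP-D3(BJ)/def2-SVP in the gas phase.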